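The forecaster looked at the structures and thought of the sulfur atom and its two bonds to carbon. The step as drawn is `O=[S:2]1(=O)[CH2:5][C:9](Cl)=[CH:1][C@H:4]1c1ccccc1>>O=[S:2]=O.Cl[C:9](=[CH2:5])/[CH:1]=[CH:4]\c1ccccc1`. The step drawn here, read from left to right, is a cheletropic loss of sulfur dioxide from a 3-sulfolene to a diene.

On the left, sulfur sits in a five-membered ring of S2, C5, C9, C1 and C4, and it carries two oxygens. C4 bears the phenyl group and a hydrogen, C5 is a methylene, and C9 bears the chlorine and shares the ring double bond with C1. On the right, sulfur dioxide stands alone beside an open chain of four carbons with the phenyl group at one end. C5-S2 and C4-S2 break, C5-C9 and C1-C4 each rise to a double bond, and C9-C1 drops to a single bond.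

The forecaster reasoned that the two bonds to sulfur would be unequal partners. It argued that the phenyl group on C4 should take up the electron deficiency and radical-like character as that bond loosened. The forecaster expected C4-S2 to be stretched well beyond C5-S2, with C5 a plain methylene beside the chlorine-bearing carbon. It guessed a length for each bond on that footing. The transition state should stand roughly midway, with both bonds clearly stretched. The forecaster reasoned that the step would need heating because two strong carbon-sulfur bonds would have to loosen before the gain in conjugation and the release of sulfur dioxide could be felt. The phenyl group should lower that cost somewhat, while the phenyl arriving cis to the chlorovinyl arm should add some cost back. The forecaster judged the balance and named a figure for the barrier.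

Now to the calculation, beginning with the two bonds to sulfur at the start of the path. The optimised structure has C5-S2 measuring 1.84 Å at the reactant end of the path and C4-S2 measuring 1.88 Å. On the methylene side there is C5-S2 measuring 2.18 Å at the transition state. The forecast of 2.35 Å for C5-S2 is 0.17 Å longer than the calculated value. The phenyl side has C4-S2 measuring 2.53 Å. The forecast of 2.55 Å for C4-S2 is 0.02 Å longer than the calculated value and counts as a hit.

The motion across the saddle point comes with a single imaginary frequency of 283i cm-1. C5-S2 makes up 60% of the stretching of the two breaking bonds in the imaginary mode, and C4-S2 makes up 40% of the stretching of the two breaking bonds in the imaginary mode.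

A second measure of how far each bond has travelled needs a definition: by bond order is meant the Wiberg bond order in the IAO basis, by charge the IAO charge, at B3LYP-D3(BJ)/def2-SVP. The two bonds to sulfur show a C5-S2 bond order of 0.43 at the transition state and a C4-S2 bond order of 0.23. The four carbons carry a C5-C9 bond order of 1.29, a C1-C4 bond order of 1.37 and a C9-C1 bond order of 1.47. Sulfur itself goes from a charge of 1.89 e on S2 at the reactant end of the path to a charge of 1.49 e on S2 at the transition state. Set against the two ends of the path, C5-S2 has made 44% of its change in bond order, and C4-S2 has made 67% of its change in bond order. On average the two breaking bonds stand at 55% of their change in bond order, with a synchronicity of 0.79 at the transition state. Along the path the bonds change in one stage. The blind forecast that the transition state would be central holds: this is a central transition state.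

That leaves the energy of the step. Barriers are counted from the minimum at the reactant end of the path; unless something else is named they are given in free energy (harmonic, 1 atm), in the gas phase, at ωB97M-V/def2-TZVP//B3LYP-D3(BJ)/def2-SVP. The overall balance of the step is a 7.3 kcal/mol reaction energy in free energy (harmonic, 1 atm) between the minima at the two ends of the path at ωB97M-V/def2-TZVP//B3LYP-D3(BJ)/def2-SVP in the gas phase. The medium gets a test next. Going from the gas phase to the SMD (solvation model based on density) continuum model of acetonitrile at B3LYP-D3(BJ)/def2-SVP, in electronic energy, moves the barrier, counted from the reactant at its lowest located minimum, by 0.9 kcal/mol, which counts as about the same. Going from the gas phase to the SMD (solvation model based on density) continuum model of toluene at B3LYP-D3(BJ)/def2-SVP, in electronic energy, moves the barrier, counted from the reactant at its lowest located minimum, by 0.4 kcal/mol, which counts as about the same.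

Now the climb itself, on the one saddle point across five methods. The barrier in free energy (harmonic, 1 atm) above the minimum at the reactant end of the path in the gas phase, always with the saddle point and the minima on both sides as optimised at B3LYP-D3(BJ)/def2-SVP, comes to 16.6 kcal/mol at B3LYP-D3(BJ)/def2-SVP, 18.8 kcal/mol at B3LYP-D3(BJ)/6-31G(d), 25.9 kcal/mol at M06-2X/6-311+G(d,p), 24.4 kcal/mol at PBE0-D3(BJ)/def2-SVP and 32.1 kcal/mol at ωB97M-V/def2-TZVP. The blind forecast of 32.0 kcal/mol for the barrier in free energy (harmonic, 1 atm) above the minimum at the reactant end of the path at ωB97M-V/def2-TZVP//B3LYP-D3(BJ)/def2-SVP in the gas phase lies 0.1 kcal/mol under the calculated value and counts as a hit.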